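`COC(=O)[C:2]1=[CH:5][CH:7]=[CH:8]C1.C1COC([CH:6]=[O:9])O1`

Let us begin with what stands on the board. In the five-membered ring, C2 bears the ester group and is double-bonded to C5. C5 is joined by a single bond to C7, C7 is double-bonded to C8, and a ring methylene links C8 to C2. The partner is an aldehyde: C6 carries a hydrogen, the double bond to O9, and a five-membered ring with two oxygens and three carbons. We write the step out as `COC(=O)[C:2]1=[CH:5][CH:7]=[CH:8]C1.C1COC([CH:6]=[O:9])O1>>COC(=O)[C@@:2]12C[C@@H:8]([CH:7]=[CH:5]1)[C@H:6](C1OCCO1)[O:9]2`.

As drawn, from left to right, this step is a hetero-Diels-Alder reaction of a diene with a heterodienophile.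

Reading the two sides, we see that C8-C6 forms and C2-O9 forms. On the same drawing, C6-O9 drops to a single bond, C5-C2 and C8-C7 drop to single bonds, and C7-C5 rises to a double bond. The saddle point is exo, with the ester carbonyl s-trans to the C5-C2 double bond, and its reacting atoms form a ring of six atoms. We have that saddle point and the minima on both sides as optimised at B3LYP-D3(BJ)/def2-SVP.

So what do we want to ask of these structures? How high is the barrier at the level of the geometries? And what number stands in its place when we keep these structures and change the level?

The setting, unless another is named: electronic energy, B3LYP-D3(BJ)/def2-SVP, the gas phase, with a barrier measured from the separated molecules.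

We start at home. The calculation gives a barrier of 12.7 kcal/mol at B3LYP-D3(BJ)/def2-SVP in the gas phase, in electronic energy, above the separated molecules. For the two ends of the step, we write down a -10.4 kcal/mol reaction energy at B3LYP-D3(BJ)/def2-SVP in the gas phase, in electronic energy, between the separate, relaxed molecules of the two sides.

Now we leave every structure as it is and go through the other names, one after another. Let us take M06-2X/6-311+G(d,p) next. On these structures we find a barrier of 17.7 kcal/mol at M06-2X/6-311+G(d,p)//B3LYP-D3(BJ)/def2-SVP in the gas phase, in electronic energy, above the separated molecules. The two ends of the step stand at a -12.4 kcal/mol reaction energy at M06-2X/6-311+G(d,p)//B3LYP-D3(BJ)/def2-SVP in the gas phase, in electronic energy, between the separate, relaxed molecules of the two sides. We note the shift beside it: from B3LYP-D3(BJ)/def2-SVP to M06-2X/6-311+G(d,p)//B3LYP-D3(BJ)/def2-SVP the barrier, counted from the separated molecules, rises by 5.0 kcal/mol; both barriers are in electronic energy in the gas phase.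

The next name on the board is ωB97X-D/6-311+G(d,p). Here the saddle point comes with a barrier of 19.1 kcal/mol at ωB97X-D/6-311+G(d,p)//B3LYP-D3(BJ)/def2-SVP in the gas phase, in electronic energy, above the separated molecules. For the two ends we write a -9.5 kcal/mol reaction energy at ωB97X-D/6-311+G(d,p)//B3LYP-D3(BJ)/def2-SVP in the gas phase, in electronic energy, between the separate, relaxed molecules of the two sides. Again the shift goes beside it: from B3LYP-D3(BJ)/def2-SVP to ωB97X-D/6-311+G(d,p)//B3LYP-D3(BJ)/def2-SVP the barrier, counted from the separated molecules, rises by 6.4 kcal/mol; both barriers are in electronic energy in the gas phase.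

That leaves ωB97M-V/def2-TZVP. The same structures now carry a barrier of 18.2 kcal/mol at ωB97M-V/def2-TZVP//B3LYP-D3(BJ)/def2-SVP in the gas phase, in electronic energy, above the separated molecules. The two ends stand at a -12.2 kcal/mol reaction energy at ωB97M-V/def2-TZVP//B3LYP-D3(BJ)/def2-SVP in the gas phase, in electronic energy, between the separate, relaxed molecules of the two sides. We close the column with its shift: from B3LYP-D3(BJ)/def2-SVP to ωB97M-V/def2-TZVP//B3LYP-D3(BJ)/def2-SVP the barrier, counted from the separated molecules, rises by 5.5 kcal/mol; both barriers are in electronic energy in the gas phase.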